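At the reactant end of the path stand the two partners. The reaction as drawn is `CCC(=O)c1ccc([C:8]#[N+:9][S-:6])cc1.Br[C:3]#[CH:1]>>CCC(=O)c1ccc(-[c:8]2[n:9][s:6][c:3](Br)[cH:1]2)cc1`.

The left partner is `CCC(=O)c1ccc([C:8]#[N+:9][S-:6])cc1`. Its benzene ring carries two groups at opposite positions: a propanoyl group, which bears no label, and a chain of three labelled atoms, C8, N9 and S6. C8 is joined to the ring and bound to N9 by a triple bond. N9 carries a formal positive charge, and S6, bound to it by a single bond, carries a formal negative charge. The other partner is `[CH:1]#[C:3]Br`, with a triple bond between C1 and C3: C3 bears the bromine and C1 the hydrogen.

The step drawn here, read from left to right, is a 1,3-dipolar cycloaddition of a nitrile sulfide to an alkyne.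

The drawing names the new connections. C8-C1 forms and S6-C3 forms, so the atoms C8, N9, S6, C3 and C1 close into a ring. The new ring of `CCC(=O)c1ccc(-[c:8]2[cH:1][c:3](Br)[s:6][n:9]2)cc1` has five members. The bromine stays on C3, the hydrogen stays on C1, and the benzene ring stays on C8. What remains open is where the transition state lies, how high it stands, and how long the two new bonds are along the way.

All the figures from here on share one convention: barriers are counted from the complex of the two partners; unless something else is named they are given in electronic energy, in the gas phase, at B3LYP-D3(BJ)/def2-SVP. Bond orders are Wiberg bond orders in the IAO basis. The path runs in one stage.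

Where along this path does the transition state lie?

In the calculation, the transition state comes at 22% of the stretch of the path in which the bonds change, and judged by how far the bond changes have come, the transition state is early.

How high does it stand above the two partners?

The calculation gives a barrier of 13.7 kcal/mol in electronic energy above the complex of the two partners at B3LYP-D3(BJ)/def2-SVP in the gas phase. Beside it stands a barrier of 16.3 kcal/mol in electronic energy above the complex of the two partners at ωB97M-V/def2-TZVP//B3LYP-D3(BJ)/def2-SVP in the gas phase.

How long are C8-C1 and S6-C3 in the stretch of the path where they change, and what energy goes with those lengths?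

25% into the stretch of the path in which the bonds change, the electronic energy at B3LYP-D3(BJ)/def2-SVP in the gas phase stands at 13.5 kcal/mol above the complex of the two partners; C8-C1 is 2.28 Å long (bond order 0.26), S6-C3 is 2.74 Å long (0.24).

Now turn to C8 and S6 once more, the atoms that carry the new bonds. How do C8-C1 and S6-C3 stand toward the close of that stretch?

99% into that stretch the energy stands at -66.2 kcal/mol; C8-C1 is 1.48 Å long (bond order 1.18), S6-C3 is 1.88 Å long (1.08). The point at 99% of that stretch is not the path's end: its energy stands 12.8 kcal/mol above the minimum at the product end of the path. Over the whole path the calculation finds a reaction energy of -79.0 kcal/mol in electronic energy between the minima at the two ends of the path at B3LYP-D3(BJ)/def2-SVP in the gas phase. B3LYP-D3(BJ)/def2-SVP puts this step's reaction energy too high: on the same geometries ωB97M-V/def2-TZVP gives -86.9 kcal/mol.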